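Start with the ring: at the saddle point of this step the reacting atoms form a ring of six atoms, and the reaction as drawn is `C[C:1](=[O:5])[O:9][CH2:2][CH2:7]c1ccoc1>>C[C:1]([OH:5])=[O:9].c1cc([CH:7]=[CH2:2])co1`. Going round that ring, the atoms are H7, C7, C2, O9, C1, O5, and back to H7.

Left side, for my own later use: the one starting molecule is the ester `CC(=O)OCCc1ccoc1`, an acetate. On the right stand two molecules, the acid `CC(=O)O`, which is acetic acid, and `C=Cc1ccoc1`, a furan that carries a vinyl group. No species in the step has a formal charge.

The step drawn here, read from left to right, is an ester pyrolysis (syn elimination of an acid from a carboxylic or carbonic ester).

Now atom by atom. C1 is the carbonyl carbon of the ester and bears a methyl group. O5 is its carbonyl oxygen, and O9 is its single-bonded oxygen. O9 carries a chain of two carbons. C2 is the methylene bonded to O9, and it bears two hydrogens and no other group. C7 is the other methylene of the chain, bonded to C2, and it bears H7, another hydrogen and the furan ring. That furan is a five-membered ring with one oxygen, and it is joined to the chain through a ring carbon that is not bonded to the ring oxygen.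

Bookkeeping, going round the ring of reacting atoms. H7 moves from carbon to oxygen: H7-C7 breaks and H7-O5 forms. C2-O9 breaks as well, and this cuts the acid away from the chain. So one bond forms and two break, all in the same step.

The remaining three bonds change order. C7-C2 rises to a double bond, and this is the vinyl group of the product, with C7 bearing the furan ring and C2 ending as a terminal methylene. O9-C1 rises to a double bond, and C1-O5 drops to a single bond. The two oxygens therefore swap roles: O9 is the carbonyl oxygen of the acid, and O5 is its hydroxyl oxygen, carrying the former H7. The methyl group stays on C1 throughout. The bonds of the furan ring are the same on both sides as drawn.

How far a bond has come means the share that it has made of its change in Wiberg bond order between the path's two ends; energies are electronic, at B3LYP-D3(BJ)/def2-SVP, in the gas phase, counted from the minimum at the reactant end of the path. This step's barrier is 46.7 kcal/mol and its reaction energy +8.8 kcal/mol. The saddle point has H7-O5 at 1.26 Å (bond order 0.41), H7-C7 at 1.37 Å (bond order 0.41) and C2-O9 at 1.91 Å (bond order 0.43). 54%: so far, on the mean, the three forming and breaking bonds have come at the saddle point; over 208 steps of the class, computed alike, the median is 53%, and the middle eight tenths run from 50% to 55%: this step lies at the upper edge of that span, within a point of its end. Up to a reaction energy of +8.8 kcal/mol, their median, these steps make up the less uphill half, with saddle points at a median of 52%; the other half at 53%: within a point of each other: in this class the two halves do not part; this step is of the less uphill half. Beside two other classes computed alike, from the most downhill on, each with its median reaction energy and the median of how far the bonds have come at its saddle points: a 1,3-dipolar cycloaddition of an azimine to an alkyne, 359 steps: -50.3 kcal/mol, 30%; a 1,3-dipolar cycloaddition of a nitrile oxide to a carbonyl group, 50 steps: -28.4 kcal/mol, 30%; this step's class, 208 steps: +8.8 kcal/mol, 53%. Eight of ten or more of the steps of this step's class keep within 3 points of its median; allow for as much on a next step of the class.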